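`C[C:3](=[O:5])[C@@H:1](c1ccncc1)[SiH3:8]>>C/[C:3]([O:5][SiH3:8])=[CH:1]\c1ccncc1`

`C[C:3](=[O:5])[C@H:1](C1CCCC1)[SiH3:8]>>C/[C:3]([O:5][SiH3:8])=[CH:1]\C1CCCC1`

Read from left to right, both reactions drawn here are of one class: each is a 1,3-shift of a silyl group from carbon to oxygen.

The single change between the two structures is the group on C1: a 4-pyridyl ring in the 4-pyridyl member, a cyclopentyl ring in the cyclopentyl member. The pyridine ring has six atoms, one of them nitrogen, and it is joined through the carbon opposite that nitrogen. The cyclopentyl ring has five atoms, all of them saturated carbon. Everything else in the two starting molecules is shared. Each is a methyl ketone, with the methyl group on the carbonyl carbon C3 and with O5 as the carbonyl oxygen. C3 is bonded to C1, which carries one hydrogen, a silyl group through Si8, and the varied group. C1 is a stereocentre. In both members the new bond Si8-O5 forms and Si8-C1 breaks. C1-C3 rises to a double bond and C3-O5 drops to a single bond. The varied group stands directly on C1, an atom of the bond that breaks. The products are silyl enol ethers, each with the varied group and one hydrogen on C1, the methyl group on C3 and the silyl group on O5.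

Both members' barriers are counted from the reactant at its lowest located minimum; gaps of 1.0 kcal/mol or less are left uncalled; the barriers are given at B3LYP-D3(BJ)/def2-SVP, in the gas phase, all of them; one set of geometries, from B3LYP-D3(BJ)/def2-SVP, serves both kinds of energy, and the harmonic frequencies come from there too; 298.15 K and 1 atm, ideal gas, are the conditions of the free energies.

For the 4-pyridyl member the barrier in electronic energy is 26.4 kcal/mol, for the cyclopentyl member it is 30.2 kcal/mol; the 4-pyridyl member's is the lower by 3.8 kcal/mol.

In free energy the barrier is 27.1 kcal/mol for the 4-pyridyl member and 29.6 kcal/mol for the cyclopentyl member; the gap is 2.5 kcal/mol, and the lower barrier is the 4-pyridyl member's.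

From electronic energy to free energy the 4-pyridyl member's barrier moves by +0.7 kcal/mol and the cyclopentyl member's by -0.6 kcal/mol; the gap between the two, counted as the cyclopentyl member's barrier less the 4-pyridyl member's, changes from +3.8 kcal/mol to +2.5 kcal/mol, by 1.3 kcal/mol.

For the 196 pairs counted in this class, which 185 reactions make up, the median size of a barrier's move is 0.4 kcal/mol, that of a gap's move 0.5 kcal/mol; 0.9 kcal/mol or less is the move of eight gaps in ten; 127 of the pairs have a gap that is called in electronic energy: in free energy the order is kept in 105 of these, turned round in none and too close to call in 22; the count takes in this pair too.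

As for a further pair of this class, the gap in electronic energy carries over to free energy as it is, within 0.9 kcal/mol in eight cases of ten; a barrier by itself moves by 0.4 kcal/mol in the median, no further than a gap (0.5 kcal/mol); how true the harmonic treatment is lies outside these numbers.

Worked on this pair: a move of 1.3 kcal/mol, beyond the allowance of 0.9 kcal/mol; and the order stands: the lower barrier is the 4-pyridyl member's in electronic energy and in free energy.

How often such an estimate holds was counted on some computed cases of the class; for further cases it may hold less often.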